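I begin with the drawn structures: `O1C=C([C@@H](/C=C/CC(=O)OC)[C@@H]([CH:8]=[CH2:3])[C@@H]1O[C@@H]1O[C@H](CO)[C@@H](O)[C@@H]([C@H]1O)O)C(=O)OC.[O-:7][N+:1]#[C:2]c1ccc(cc1)F>>C(=O)(C1=CO[C@H]([C@H]([C@H:8]2[CH2:3][C:2](=[N:1][O:7]2)c2ccc(F)cc2)[C@@H]1/C=C/CC(=O)OC)O[C@@H]1O[C@@H]([C@H]([C@H](O)[C@H]1O)O)CO)OC`.

The reaction is a cycloaddition of a nitrile oxide to a terminal alkene.

I read the left side. The vinyl group sits on a ring carbon of the substrate. C8 is its internal carbon and C3 its terminal methylene. In the other partner, C2 carries the fluorophenyl ring and is triple-bonded to N1, and N1 carries O7. On the right, C3 is bonded to C2 and C8 is bonded to O7. Two bonds form: C3-C2 and C8-O7. The C3-C8 double bond becomes a single bond, and the C2-N1 triple bond becomes a double bond. I commit to that reading and move on.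

Two questions remain. How high is the barrier? How long are the two new bonds at the transition state?

The forecaster was shown the structures, the bonds that change, the method and the questions, but no number. The forecaster reasoned that the alkene would gain no conjugative help from its branched alkyl substituent. The forecaster thought that the ring and the sugar would shield C8. The forecaster argued that the nitrile oxide would have to bend at C2 and at N1. The forecaster expected the polar nitrile oxide to bind to the hydroxyl and ester groups of the substrate. The forecaster reasoned that some of this binding would be lost at the saddle point, and it expected that loss to raise the barrier. The forecaster pictured the accessible C3 overlapping well with C2, so it expected the carbon-carbon bond to be the shorter of the two. The forecaster expected the shielded C8 to keep O7 further away.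

Now I turn to the numbers.

The source of the geometries and energies is OrbMol v2, which is a neural network potential. The potential stands in for ωB97M-V/def2-TZVPD. A small network trained on like steps at the potential's target DFT level corrected both geometries and energies. For everything below, numbers mean gas-phase electronic energy, counted from the complex of the two partners.

How high is the climb? I take an activation barrier of 17.2 kcal/mol from the calculation. The blind guess of 16.0 kcal/mol for the barrier came out 1.2 kcal/mol too low. One conformer and arrangement of the partners was followed, and a lower one is not ruled out.

I note the overall energy next: a -46.8 kcal/mol reaction energy, from start to end of the path.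

Now the bonds. Bond orders (Wiberg) and charges stem from GFN2-xTB. The two new bonds show a C3-C2 bond order of 0.25 in the transition structure and a C8-O7 bond order of 0.17. The bonds inside the partners show a C3-C8 bond order of 1.71, a C2-N1 bond order of 2.06 and an N1-O7 bond order of 1.38.

What about charge on the two partners? The substrate has given up electron density at the transition state, and the fluorophenyl nitrile oxide has taken up electron density at the transition state.

Lengths are my last question. The finished ring has C3-C2 at 1.50 Å at the path's end and C8-O7 at 1.45 Å at the product end of the path. Against those I set C3-C2 at 2.19 Å at the transition state. The guess of 2.21 Å for C3-C2 ended up 0.02 Å too long. The carbon-oxygen bond comes out with C8-O7 measuring 2.30 Å at the transition state. The forecast of 2.41 Å for C8-O7 lay 0.11 Å too long.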